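Study notes to self: one saddle point, several honest values for "the barrier". The reaction as drawn: `CC(C)(C)[C:9]1=[CH:8][S:4][C:2](C)(C)[CH:6]=[CH:5]1>>CC(C)(C)/[C:9](=[CH:5]/[CH:6]=[C:2](C)C)[CH:8]=[S:4]`. S4 sits in a six-membered ring, bonded to C2 and C8. C2 is the saturated ring carbon and carries two methyl groups, with C6 as its other ring neighbour. C9 carries the tert-butyl group and is bonded to C8 and C5. Reading both sides of the arrow, S4-C2 breaks. S4-C8 rises to a double bond. C2-C6 rises to a double bond. C5-C9 rises to a double bond. C6-C5 drops to a single bond. C9-C8 drops to a single bond.

The step drawn here, read from left to right, is a six-electron ring opening of a 2H-thiopyran, in which the bond from sulfur to the saturated ring carbon breaks, to an open-chain thiocarbonyl compound with a cis middle double bond.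

Open questions for this step: how high is the saddle point, does that value move with the kind of energy, where does the count start, and where does the open chain end up?

First the convention: what follows is electronic energy at ωB97M-V/def2-TZVP on geometries from B3LYP-D3(BJ)/def2-SVP in the gas phase wherever nothing else is named, with each barrier counted from the reactant at its lowest located minimum. On that footing the calculation has a 33.6 kcal/mol barrier in electronic energy above the reactant at its lowest located minimum at ωB97M-V/def2-TZVP//B3LYP-D3(BJ)/def2-SVP in the gas phase.

Now through the kinds of energy, one at a time. With zero-point energy included, the step has a 32.0 kcal/mol barrier in electronic energy with zero-point energy above the reactant at its lowest located minimum at ωB97M-V/def2-TZVP//B3LYP-D3(BJ)/def2-SVP in the gas phase.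

The enthalpy of activation is the heat content of the saddle point minus that of the starting minimum, at constant pressure, with vibrational and thermal energy included.

For this step the computed value is a 32.1 kcal/mol barrier in enthalpy above the reactant at its lowest located minimum at ωB97M-V/def2-TZVP//B3LYP-D3(BJ)/def2-SVP in the gas phase.

Free energy comes next, and here the step has a 31.6 kcal/mol barrier in free energy (harmonic, 1 atm) above the reactant at its lowest located minimum at ωB97M-V/def2-TZVP//B3LYP-D3(BJ)/def2-SVP in the gas phase. The same switch can also be read as a shift: at B3LYP-D3(BJ)/def2-SVP in the gas phase, free energy (harmonic, 1 atm) in place of electronic energy lowers the barrier, counted from the reactant at its lowest located minimum, by 2.0 kcal/mol.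

Changing the treatment of the low modes gives a 31.7 kcal/mol barrier in free energy (low modes after Grimme, 1 atm) above the reactant at its lowest located minimum at ωB97M-V/def2-TZVP//B3LYP-D3(BJ)/def2-SVP in the gas phase.

The standard state is the remaining choice. The harmonic treatment then gives a 31.6 kcal/mol barrier in free energy (harmonic, 1 M) above the reactant at its lowest located minimum at ωB97M-V/def2-TZVP//B3LYP-D3(BJ)/def2-SVP in the gas phase. The low-mode treatment gives a 31.7 kcal/mol barrier in free energy (low modes after Grimme, 1 M) above the reactant at its lowest located minimum at ωB97M-V/def2-TZVP//B3LYP-D3(BJ)/def2-SVP in the gas phase.

Where does the count start? There is one molecule here, with no separated partners to count from. The minimum at the reactant end of the path is a starting point of its own. Counted from there, the step has a 33.5 kcal/mol barrier in electronic energy above the minimum at the reactant end of the path at ωB97M-V/def2-TZVP//B3LYP-D3(BJ)/def2-SVP in the gas phase.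

That leaves where the step leads.

The step shows a 26.9 kcal/mol reaction energy in electronic energy between the minima at the two ends of the path at ωB97M-V/def2-TZVP//B3LYP-D3(BJ)/def2-SVP in the gas phase.

It also shows a 21.0 kcal/mol reaction energy in electronic energy between the minima at the two ends of the path at B3LYP-D3(BJ)/def2-SVP in the gas phase.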